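`CO[C@H:5]1[CH:8]=[C:1](C=O)[C:4]1=O>>CO/[CH:5]=[CH:8]\[C:1](C=O)=[C:4]=O`

`CO[C@H:5]1[CH:8]=[C:1](c2ccccn2)[C:4]1=O>>CO/[CH:5]=[CH:8]\[C:1](c1ccccn1)=[C:4]=O`

The two reactions drawn here belong to one class: read from left to right, each is an electrocyclic ring opening of a cyclobutenone to a vinylketene.

The single change between the two structures is the group on C1: a formyl group in the formyl member, a 2-pyridyl ring joined through the ring carbon next to its nitrogen in the 2-pyridyl member. Each reactant is a cyclobutenone, a four-membered carbon ring with a ketone and one ring double bond. Around the ring, C4 is the carbonyl carbon, C5 carries the methoxy group and a hydrogen, C8 carries a hydrogen, and C1 carries the varied group. C1 and C8 share the ring double bond. In both reactions C4-C5 breaks and the ring opens; no new bond forms between separate atoms. C4-C1 rises to a double bond, C1-C8 drops to a single bond, and C8-C5 rises to a double bond. The varied group therefore sits next to C4, one end of the breaking bond, on an atom that neither gains nor loses a neighbour. Each product is an open-chain vinylketene: C4 holds its oxygen in the ketene unit, and C1 bears the varied group and the methoxy-substituted vinyl chain.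

Either member's barrier starts from the reactant at its lowest located minimum; the level B3LYP-D3(BJ)/def2-SVP and the gas phase hold for every barrier here; both kinds of energy rest on the geometries computed at B3LYP-D3(BJ)/def2-SVP, and the harmonic frequencies are computed there too; at 1.0 kcal/mol or less a gap counts as too close to call; a zero-point-corrected energy holds the electronic energy and the zero-point energy of the harmonic vibrations.

In electronic energy, the formyl member has a barrier of 28.5 kcal/mol and the 2-pyridyl member one of 33.7 kcal/mol: the formyl member has the lower one, by 5.2 kcal/mol.

The formyl member's barrier stands at 26.9 kcal/mol and the 2-pyridyl member's at 32.0 kcal/mol in the zero-point-corrected energy; the formyl member's is the lower by 5.1 kcal/mol.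

The barriers move by -1.6 kcal/mol for the formyl member and by -1.7 kcal/mol for the 2-pyridyl member between electronic energy and the zero-point-corrected energy; the gap between the two, counted as the 2-pyridyl member's barrier less the formyl member's, changes from +5.2 kcal/mol to +5.1 kcal/mol, by 0.1 kcal/mol.

With 350 pairs of 307 reactions of this class counted, a single barrier moves by a median of 1.7 kcal/mol, the gap of a pair by a median of 0.1 kcal/mol, signs left aside; eight of ten gaps keep within 0.2 kcal/mol; of the 237 pairs whose gap is called in electronic energy, the order is kept in the zero-point-corrected energy by 230, turned round by none and too close to call for 7; this pair is among those counted.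

Turning to a further pair of the class, the gap in the zero-point-corrected energy is usually found within 0.2 kcal/mol of the gap in electronic energy; a single barrier is another matter: its median move, 1.7 kcal/mol, is at least twice the gap's, 0.1 kcal/mol; these numbers leave aside how near the harmonic treatment comes to the truth.

With 0.1 kcal/mol, the move of this pair's gap lies within the 0.2 kcal/mol that eight of ten keep; the order of the two holds, with the formyl member the lower in electronic energy as in the zero-point-corrected energy.

How often such an estimate holds was counted on some computed cases of the class; for further cases it may hold less often.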